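In the reaction `c1(cc(cc([c:2]1)OC[CH:1]=[CH2:4])/C=N/n1cnnc1)[N+]([O-])=O>>[N+](=O)([O-])c1cc(cc2[c:2]1[C@H:1](CO2)[CH2:4])/C=N/n1cnnc1`, the ring carbon C2 carries the unpaired electron of the reactant. One ring neighbour of C2 bears the nitro group, and the other bears the ether oxygen of the allyl group. C1 and C4 are the alkene carbons of that group, with C1 the internal one. What happens here is an attack of an aryl radical on an allyl group that makes a five-membered ring. The bond C1-C2 has to form, and C4-C1 becomes single. In the product C4 carries the unpaired electron.

The forecaster reasoned that an aryl radical with its unpaired electron in an in-plane orbital should be very reactive. It reasoned that a new bond replacing the alkene pi bond should release much energy and that the transition state should be early. The forecaster judged that the addition itself should be nearly free of cost. It expected the barrier to come mainly from the short tether, whose compressed approach and rotation out of the ring plane would cost energy. The forecaster thought the effects of the nitro group and the ether oxygen would largely cancel. It also expected the forming bond to be long, though slightly shortened by the pull of the tether.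

The optimised alkene unit has a C4-C1 separation of 1.33 Å at the start of the path. Next comes C1-C2 at 2.38 Å in the transition structure, with C4-C1 at 1.34 Å in the transition state. The guess of 2.27 Å for C1-C2 lay 0.11 Å too short. The new ring shows a C1-C2 distance of 1.52 Å at the end of the path, with C4-C1 at 1.49 Å in the path's last minimum.

OrbMol v2 (a neural network potential) produced energies and geometries. Barriers count from the path's first minimum, in gas-phase electronic energy. This step carries a barrier that comes to 1.3 kcal/mol. The blind forecast of 5.5 kcal/mol for the barrier ended up 4.2 kcal/mol too high. Its energy balance is a reaction energy that comes to -34.7 kcal/mol between the path's two minima. A single initial conformer lies behind the barrier. The potential was fitted to ωB97M-V in def2-TZVPD.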